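`Brc1ccc([CH2:4]/[CH:3]=[CH:8]\[CH:2]=[CH:7]/[CH:11]=[CH2:6])cc1`

A para-bromophenyl group sits on C4, which also carries two hydrogens, one of them named H4; at the other end of the chain, C6 is a bare terminal methylene. The reaction as drawn is `Brc1ccc([CH2:4]/[CH:3]=[CH:8]\[CH:2]=[CH:7]/[CH:11]=[CH2:6])cc1>>Brc1ccc(/[CH:4]=[CH:3]/[CH:8]=[CH:2]\[CH:7]=[CH:11]/[CH3:6])cc1`. The step drawn here, read from left to right, is a [1,7]-sigmatropic hydrogen shift.

What is the reactant? An open chain of seven carbons runs C4, C3, C8, C2, C7, C11, C6, attached through C4 to a benzene ring whose para position bears the bromine. C4 is the one saturated carbon of the chain. The other six carbons make up a conjugated triene, with double bonds C3-C8, C2-C7 and C11-C6 joined by the single bonds C8-C2 and C7-C11. C3-C8 and C2-C7 are drawn cis. C3, C8, C2, C7 and C11 each carry one hydrogen.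

Which bonds change? H4-C4 breaks and H4-C6 forms. C3-C8 drops to a single bond, as do C2-C7 and C11-C6. C4-C3 rises to a double bond, as do C8-C2 and C7-C11. Every carbon of the chain has a part in these changes; the benzene ring and the bromine have none.

What is new in the product? C6 now bears the former H4 and is the carbon of a terminal methyl group. C4 keeps the para-bromophenyl group and one hydrogen, so the triene stands directly on the benzene ring. The new C4-C3 double bond is drawn trans, and the new C8-C2 and C7-C11 double bonds are drawn cis.

Counted from the reactant at its lowest located minimum; in this class one molecule passes through the saddle point; all at B3LYP-D3(BJ)/def2-SVP in the gas phase, the geometries and harmonic frequencies too. Zero-point energy is what a molecule's vibrations keep at absolute zero; a barrier takes in its change from starting point to saddle point. In electronic energy 18.1 kcal/mol, with zero-point energy 15.5 kcal/mol: this reaction's correction comes to -2.6 kcal/mol. Over 333 counted reactions of the class: a median of -2.6 kcal/mol, -3.0 kcal/mol to -2.2 kcal/mol for four in five. A margin of 0.4 kcal/mol around the electronic barrier less 2.6 kcal/mol took in at least four in five of these reactions: keep it for a further reaction. For this reaction the median correction gives 15.5 kcal/mol, the computed barrier 15.5 kcal/mol: a gap of 0.0 kcal/mol, inside the margin.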